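`C[N+:5]([C-:2](c1ccoc1)[CH:6]=[CH2:7])=[CH2:9]`

Which bonds have to be made and broken among N5, C2, C6, C7 and C9? You can read them off the reaction as drawn: `C[N+:5]([C-:2](c1ccoc1)[CH:6]=[CH2:7])=[CH2:9]>>C[N:5]1[C:2](c2ccoc2)=[CH:6][CH2:7][CH2:9]1`.

As drawn, from left to right, this step is a 1,5-electrocyclisation of a C-vinyl azomethine ylide.

Let us start on the left. What do you see there? You see one open-chain molecule with two formal charges, a plus on N5 and a minus on C2. N5 carries a methyl group and a double bond to the methylene carbon C9. C2 carries a furan ring, attached through a ring carbon that has no bond to the oxygen, and also the vinyl group made up of C6 and C7, with C7 as its methylene end.

Now look at the right. What do you find there? You find one neutral molecule, with no formal charge on any atom, built around a five-membered ring of N5, C2, C6, C7 and C9. Both sides hold the same atoms, so the product is an isomer of the reactant.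

Which bond is new? C9-C7 forms, and it joins the two methylene ends. Which bonds are gone? No link between two atoms is lost outright; what vanishes is the double-bond status of two bonds. N5-C9 drops to a single bond, and C6-C7 drops to a single bond. C2-C6 rises to a double bond, so the ring's one carbon-carbon double bond starts at the carbon bearing the furan ring.

Geometries, harmonic frequencies and energies are all computed at B3LYP-D3(BJ)/def2-SVP in the gas phase; the class is one in which one molecule becomes another; a reaction energy here is the product side's energy less the reactant side's, taken between the reactant and the product, each at its lowest located minimum. This step's reaction energy is -38.4 kcal/mol in electronic energy and -36.3 kcal/mol with zero-point energy: a correction of +2.1 kcal/mol. The correction is a change in zero-point energy, the energy that every vibration keeps even at absolute zero: no molecule is gained or lost here, so the correction reflects stiffer or softer vibrations, not more or fewer of them. Over all 14,077 computed steps in which one molecule becomes another, whatever their class, none larger than 26 non-hydrogen atoms, 0.0 kcal/mol is the median correction, and from -0.9 kcal/mol to +1.8 kcal/mol lie four in five; for any such step of a class not counted here the electronic reaction energy stands as the estimate; margin 1.8 kcal/mol. In this one class 124 steps are counted: median correction +2.1 kcal/mol, four fifths of them between +1.8 kcal/mol and +2.5 kcal/mol; this step's own correction lies inside that range. To estimate the reaction energy with zero-point energy of a further step of this class, add 2.1 kcal/mol to its electronic reaction energy and allow 0.4 kcal/mol (how far that range reaches from its median); it is the correction's spread that the margin measures: how accurate the reaction energy is at this level is another matter. Here the rule by the count of molecules leaves -38.4 kcal/mol as it stands, and the calculation gives -36.3 kcal/mol: a gap of 2.1 kcal/mol, outside that rule's margin of 1.8 kcal/mol. The class's rule on this step: -38.4 kcal/mol plus 2.1 kcal/mol gives -36.3 kcal/mol, which is the computed value to the tenth; on this step the class's rule is the closer of the two.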